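`C=[C:2]([CH:6]=O)/[C:8](C)=[CH:3]\O`

Two bonds carry the skeletal change: C3-C6 forms and C2-C6 breaks. In the reactant `C=[C:2]([CH:6]=O)/[C:8](C)=[CH:3]\O` the formyl carbon C6 is attached to C2, which also bears a terminal methylene group and is linked to C8. C8 holds a methyl group and is drawn with a double bond to C3, the carbon that bears the hydroxyl group. In the product `C=[C:2]=[C:8](C)[CH:3](O)[CH:6]=O` the formyl group stands on C3. C8-C3 drops to a single bond, and C8-C2 rises to a double bond. C2 thereby becomes the middle carbon of two cumulated double bonds, one to the methylene end and one to C8. The formyl group therefore travels from one end of the chain C2, C8, C3 to the other end. At the saddle point the reacting atoms C2, C8, C3 and C6 form a ring of four atoms.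

How high does such a saddle point lie above the reactant, and where does the product lie? An energy needs its convention: the level is B3LYP-D3(BJ)/def2-SVP in the gas phase and the energies are given in electronic energy, unless something else is named; a barrier is counted from the minimum at the reactant end of the path. For the climb to the saddle point the calculation gives a 71.0 kcal/mol barrier in electronic energy above the minimum at the reactant end of the path at B3LYP-D3(BJ)/def2-SVP in the gas phase. Across the whole step it finds a reaction energy of 20.1 kcal/mol in electronic energy between the minima at the two ends of the path at B3LYP-D3(BJ)/def2-SVP in the gas phase.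

How do these numbers read at other levels, each applied as a single point to the optimised structures? Leaving out the dispersion term comes next, and the result is a 71.0 kcal/mol barrier in electronic energy above the minimum at the reactant end of the path at B3LYP/def2-SVP//B3LYP-D3(BJ)/def2-SVP in the gas phase. In terms of the correction itself, at B3LYP-D3(BJ)/def2-SVP, in electronic energy, the D3(BJ) dispersion term moves the barrier, counted from the minimum at the reactant end of the path, by 0.0 kcal/mol, which counts as about the same. The accompanying value for the step is a reaction energy of 19.3 kcal/mol in electronic energy between the minima at the two ends of the path at B3LYP/def2-SVP//B3LYP-D3(BJ)/def2-SVP in the gas phase.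

The next level yields a 70.5 kcal/mol barrier in electronic energy above the minimum at the reactant end of the path at M06-2X/def2-TZVP//B3LYP-D3(BJ)/def2-SVP in the gas phase. Set against the level of the geometry, going from B3LYP-D3(BJ)/def2-SVP to M06-2X/def2-TZVP//B3LYP-D3(BJ)/def2-SVP, in electronic energy in the gas phase, moves the barrier, counted from the minimum at the reactant end of the path, by 0.5 kcal/mol, which counts as about the same. The product end comes out with a reaction energy of 16.5 kcal/mol in electronic energy between the minima at the two ends of the path at M06-2X/def2-TZVP//B3LYP-D3(BJ)/def2-SVP in the gas phase.

The remaining level returns a 71.9 kcal/mol barrier in electronic energy above the minimum at the reactant end of the path at ωB97M-V/def2-TZVP//B3LYP-D3(BJ)/def2-SVP in the gas phase, along with a reaction energy of 16.7 kcal/mol in electronic energy between the minima at the two ends of the path at ωB97M-V/def2-TZVP//B3LYP-D3(BJ)/def2-SVP in the gas phase. For the barrier, going from B3LYP-D3(BJ)/def2-SVP to ωB97M-V/def2-TZVP//B3LYP-D3(BJ)/def2-SVP, in electronic energy in the gas phase, moves the barrier, counted from the minimum at the reactant end of the path, by 0.9 kcal/mol, which counts as about the same.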